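`CO/[CH:6]=[CH:2]/[CH:8]=[O:7].C[C:4](C)=[CH2:1]`

The bonds that matter, C6-C4 and O7-C1, can be read off the drawn step: `CO/[CH:6]=[CH:2]/[CH:8]=[O:7].C[C:4](C)=[CH2:1]>>CO[C@@H:6]1[CH:2]=[CH:8][O:7][CH2:1][C:4]1(C)C`. Both are new. The methoxy carbon C6 meets C4, which bears the two methyl groups, and the carbonyl oxygen O7 meets the methylene end C1. No bond is lost altogether: C6-C2, C8-O7 and C4-C1 each drops to a single bond, and C2-C8 rises to a double bond. The product `CO[C@@H]1C=COCC1(C)C` carries a ring of six atoms, one of them oxygen. As drawn, from left to right, this step is a hetero-Diels-Alder reaction of a heterodiene with an alkene.

How high is the saddle point between these structures? High above what: the two molecules apart, or the pair already held in a complex? And how far does the number move when the method or the surroundings change?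

To put a number on it, here the level is ωB97M-V/def2-TZVP//B3LYP-D3(BJ)/def2-SVP in the gas phase, energies are told in electronic energy and a barrier is measured from the separated molecules, save where something else is named. Getting the two molecules over the top takes a 33.3 kcal/mol barrier in electronic energy above the separated molecules at ωB97M-V/def2-TZVP//B3LYP-D3(BJ)/def2-SVP in the gas phase.

The path itself begins at the complex of the two partners, a minimum with its own claim to be the zero. Start the count there, and the same saddle point carries a 35.3 kcal/mol barrier in electronic energy above the complex of the two partners at ωB97M-V/def2-TZVP//B3LYP-D3(BJ)/def2-SVP in the gas phase. The two zeros can also be compared directly: counted from the complex of the two partners the barrier in electronic energy at B3LYP-D3(BJ)/def2-SVP in the gas phase is 4.4 kcal/mol higher than counted from the separated molecules. The depth of the complex is no sharp number here: in a double-zeta basis close partners borrow each other's basis functions, and that lowers both the complex and the transition state by a few kcal/mol against the separated molecules.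

Now keep the structures as they are and change only the method. One set of structures, the saddle point and the minima on both sides as optimised at B3LYP-D3(BJ)/def2-SVP, gives a barrier in electronic energy above the separated molecules in the gas phase of 26.6 kcal/mol at B3LYP-D3(BJ)/def2-SVP, 35.9 kcal/mol at B3LYP/6-31G(d), 32.0 kcal/mol at B3LYP-D3(BJ)/def2-TZVP, 35.2 kcal/mol at ωB97X-D/def2-TZVP and 33.3 kcal/mol at ωB97M-V/def2-TZVP. Read as a shift, going from B3LYP-D3(BJ)/def2-SVP to B3LYP/6-31G(d)//B3LYP-D3(BJ)/def2-SVP, in electronic energy in the gas phase, raises the barrier, counted from the separated molecules, by 9.3 kcal/mol. Likewise, going from B3LYP-D3(BJ)/def2-SVP to B3LYP-D3(BJ)/def2-TZVP//B3LYP-D3(BJ)/def2-SVP, in electronic energy in the gas phase, raises the barrier, counted from the separated molecules, by 5.4 kcal/mol. The third comparison runs the same way: going from B3LYP-D3(BJ)/def2-SVP to ωB97X-D/def2-TZVP//B3LYP-D3(BJ)/def2-SVP, in electronic energy in the gas phase, raises the barrier, counted from the separated molecules, by 8.6 kcal/mol.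

Last comes the question of surroundings, with the molecules placed in a continuum. Taking one solvent, the barrier, counted from the separated molecules, rises by 1.7 kcal/mol on the way from the gas phase into a conductor-like polarizable continuum model of toluene, at B3LYP-D3(BJ)/def2-SVP, in electronic energy, and the barrier, counted from the separated molecules, rises by 2.0 kcal/mol on the way from the gas phase into the SMD (solvation model based on density) continuum model of toluene, at B3LYP-D3(BJ)/def2-SVP, in electronic energy. For the second solvent, the barrier, counted from the separated molecules, rises by 3.1 kcal/mol on the way from the gas phase into a conductor-like polarizable continuum model of acetonitrile, at B3LYP-D3(BJ)/def2-SVP, in electronic energy, and the barrier, counted from the separated molecules, rises by 2.9 kcal/mol on the way from the gas phase into the SMD (solvation model based on density) continuum model of acetonitrile, at B3LYP-D3(BJ)/def2-SVP, in electronic energy.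

Where does the step lead, once it is over the top? The step has a reaction energy of -12.4 kcal/mol in electronic energy between the minima at the two ends of the path at B3LYP-D3(BJ)/def2-SVP in the gas phase. The same step shows a reaction energy of -16.2 kcal/mol in electronic energy between the minima at the two ends of the path at ωB97M-V/def2-TZVP//B3LYP-D3(BJ)/def2-SVP in the gas phase.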